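How high is the barrier for this motion? The molecule in question is `O=S(=O)(c1ccc(F)cc1)[C@]1(c2ccc(C(O)(C(F)(F)F)C(F)(F)F)cc2)C[CH2:3][N:5]([C:6](=[O:1])[CH3:4])[CH2:2]1`. The motion is a rotation about the bond from carbon to nitrogen of a tertiary amide. The carbonyl carbon C6 carries O1 and the methyl carbon C4, and together these atoms form an acetyl group on N5. N5 belongs to a pyrrolidine ring, and its ring neighbours are C2 and C3. C2 is bonded directly to the quaternary ring carbon, which holds a fluorophenyl sulfonyl group and a phenyl ring bearing a fluorinated tertiary alcohol. C3 reaches that same carbon only through an unlabelled ring methylene. The origin of energies and structures is a neural network potential named OrbMol v2.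

The drawing leaves several questions open. Which ring carbon faces O1 at each end of the motion? How far does C6-N5 stretch at the top? Do the bonds at N5 stay in a single plane? Which end lies higher in energy?

Take the sides first. Before the turn C2 stands on the side of O1, and after the turn C3 does. The torsion O1-C6-N5-C3 goes from about -160° through 57° at the saddle to about 0°. At the saddle point the torsion angle O1-C6-N5-C2 comes to -59°; it is about -15° before the turn and about 180° after the turn. At the saddle point both groups on N5 lean toward O1, one on each face of the carbonyl plane.

Now turn to the bonds. C6-N5 is 1.45 Å at the transition state, against 1.37 Å before the turn and 1.36 Å after the turn. The total of the bond angles around N5 is 353° before the turn, about 330° in the transition state and 360° after the turn. C6-O1 goes from 1.22 Å before the turn to 1.20 Å in the transition state and to 1.22 Å after the turn. Before the turn C6-C4 is 1.51 Å, at the transition state 1.50 Å, after the turn 1.51 Å.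

The answer closes with the energies. Gas-phase electronic energy is meant, counted from the first minimum. The motion requires a barrier of 19.5 kcal/mol. The path began from one starting conformer. The second minimum sits 3.3 kcal/mol above the first. OrbMol v2 was trained to match ωB97M-V in def2-TZVPD. Subtraction gives 16.2 kcal/mol for the reverse step. Just one of the two ways over the top was followed.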